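The trimethylsiloxy member: `C[Si](C)(C)O[C:10]1=[C:2](C)[CH2:5][CH:6]=[CH:3][CH2:8]1>>C[Si](C)(C)O[c:10]1[c:2](C)[cH:5][cH:6][cH:3][cH:8]1.[H][H]`

The 4-nitrophenyl member: `C[C:2]1=[C:10](c2ccc([N+](=O)[O-])cc2)[CH2:8][CH:3]=[CH:6][CH2:5]1>>C[c:2]1[c:10](-c2ccc([N+](=O)[O-])cc2)[cH:8][cH:3][cH:6][cH:5]1.[H][H]`

Read from left to right, both reactions drawn here are of one class: each is a loss of dihydrogen from a cyclohexa-1,4-diene to an arene.

The single change between the two structures is the group on C10. The trimethylsiloxy member carries a trimethylsiloxy group there, joined through its oxygen; the 4-nitrophenyl member carries a 4-nitrophenyl group, joined through a ring carbon, with the nitro group on the position opposite that carbon. Each reactant is a six-membered carbon ring with two double bonds and one methyl group. In both members the double bonds are C10-C2 and C6-C3, the methyl group stands on C2, and the methylene carbons C5 and C8 separate the two double bonds. H5 is one of the two hydrogens on C5, and H8 is one of the two on C8.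

In both members one bond forms, H8-H5, and two break, H8-C8 and C5-H5. The ring bonds C8-C10, C8-C3, C2-C5 and C5-C6 gain double-bond character, while C10-C2 and C6-C3, drawn double in the reactant, become bonds of a benzene ring.

C10 itself is in none of the three bonds that form or break. It is next to C8, which gives up H8, and C2 stands between it and C5, which gives up H5. Each member yields dihydrogen and a benzene ring that bears the methyl group on C2 and the varied group on the neighbouring C10.

Either member's barrier starts from the reactant at its lowest located minimum; no structure is optimised anew in the solvent model: the geometries are the gas-phase ones; gaps of 1.0 kcal/mol or less are left uncalled; electronic energy and the level B3LYP-D3(BJ)/def2-SVP apply to every barrier here.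

In the gas phase one finds a barrier of 47.5 kcal/mol for the trimethylsiloxy member and of 45.6 kcal/mol for the 4-nitrophenyl member; the gap is 1.9 kcal/mol, and the lower barrier is the 4-nitrophenyl member's.

The trimethylsiloxy member comes to a barrier of 47.4 kcal/mol in a conductor-like polarizable continuum model of toluene, the 4-nitrophenyl member to one of 45.4 kcal/mol: the two lie 2.0 kcal/mol apart, and the 4-nitrophenyl member has the lower barrier.

The change from the gas phase to the conductor-like model of toluene moves the trimethylsiloxy member's barrier by -0.1 kcal/mol and the 4-nitrophenyl member's by -0.2 kcal/mol; the gap, the 4-nitrophenyl member's barrier less the trimethylsiloxy member's, goes from -1.9 kcal/mol to -2.0 kcal/mol: a move of 0.1 kcal/mol.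

Over 107 counted pairs, made of 71 reactions of this class, a single barrier moves by a median of 0.2 kcal/mol, the gap of a pair by a median of 0.1 kcal/mol, signs left aside; eight of ten gaps stay within 0.1 kcal/mol; the order that is called in the gas phase, in 45 pairs, stands in the conductor-like model of toluene in 44, is turned round in none and is too close to call in 1; this pair is among those counted.

For a further pair of this class, the estimate of the gap in the conductor-like model of toluene is the gap in the gas phase, to within 0.1 kcal/mol in eight cases of ten; a barrier by itself moves by 0.2 kcal/mol in the median, at least twice as far as a gap (0.1 kcal/mol); these numbers are on the change of medium alone, not on how true the continuum model is.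

Here the gap moves by 0.1 kcal/mol, which is within the allowance of 0.1 kcal/mol; the 4-nitrophenyl member has the lower barrier in the gas phase and in the conductor-like model of toluene alike: the order holds.

How often such an estimate holds was counted on some computed cases of the class; for further cases it may hold less often.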